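I start from the ring of six reacting atoms at the saddle point of `C[C:7]#[CH:5].C[CH:1](N)[CH:2](C)N>>C[CH:7]=[CH2:5].C/[C:1](N)=[C:2](\C)N`. Going round it, I pass C1, H1, C5, C7, H2, C2, and then return to C1. Now the drawn structures. In `C[CH:1](N)[CH:2](C)N`, C1 and C2 each carry a methyl group, an amino group and one hydrogen: H1 on C1, H2 on C2. In `[CH:5]#[C:7]C`, C7 and C5 share a triple bond, and C7 carries a methyl group. Two bonds form: C7-H2 and C5-H1. Two bonds break: C2-H2 and C1-H1. C2-C1 rises to a double bond. C7-C5 is drawn triple on the left and double on the right. That is my step: two hydrogens pass from one molecule to the other.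

What is open? How high is the saddle point? What is the reaction energy? What do other levels give for the same structures, and how far is each from the geometry's own level?

The saddle point and the minima on both sides were optimised at B3LYP-D3(BJ)/def2-SVP. The level is B3LYP-D3(BJ)/def2-SVP in the gas phase and the energies are given in electronic energy, unless something else is named; a barrier is counted from the separated molecules. The calculation gives a barrier of 37.0 kcal/mol in electronic energy above the separated molecules at B3LYP-D3(BJ)/def2-SVP in the gas phase. For the two sides I note a -23.0 kcal/mol reaction energy in electronic energy between the separate, relaxed molecules of the two sides at B3LYP-D3(BJ)/def2-SVP in the gas phase.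

I leave the geometries untouched from here on. Each further level is a single point on them. I keep the basis set and turn to B3LYP/def2-SVP. The saddle point now stands at a barrier of 42.6 kcal/mol in electronic energy above the separated molecules at B3LYP/def2-SVP//B3LYP-D3(BJ)/def2-SVP in the gas phase. Beside it I write a -23.7 kcal/mol reaction energy in electronic energy between the separate, relaxed molecules of the two sides at B3LYP/def2-SVP//B3LYP-D3(BJ)/def2-SVP in the gas phase. Set against B3LYP-D3(BJ)/def2-SVP, B3LYP/def2-SVP//B3LYP-D3(BJ)/def2-SVP raises the barrier, counted from the separated molecules, by 5.6 kcal/mol, both in electronic energy in the gas phase.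

Next I change both functional and basis set and take M06-2X/def2-TZVP. This single point yields a barrier of 49.5 kcal/mol in electronic energy above the separated molecules at M06-2X/def2-TZVP//B3LYP-D3(BJ)/def2-SVP in the gas phase. For the two sides I get a -18.2 kcal/mol reaction energy in electronic energy between the separate, relaxed molecules of the two sides at M06-2X/def2-TZVP//B3LYP-D3(BJ)/def2-SVP in the gas phase. Set against B3LYP-D3(BJ)/def2-SVP, M06-2X/def2-TZVP//B3LYP-D3(BJ)/def2-SVP raises the barrier, counted from the separated molecules, by 12.5 kcal/mol, both in electronic energy in the gas phase.

One level remains. Its single point yields a barrier of 48.5 kcal/mol in electronic energy above the separated molecules at ωB97M-V/def2-TZVP//B3LYP-D3(BJ)/def2-SVP in the gas phase. I set down a -18.9 kcal/mol reaction energy in electronic energy between the separate, relaxed molecules of the two sides at ωB97M-V/def2-TZVP//B3LYP-D3(BJ)/def2-SVP in the gas phase for the two sides. Set against B3LYP-D3(BJ)/def2-SVP, ωB97M-V/def2-TZVP//B3LYP-D3(BJ)/def2-SVP raises the barrier, counted from the separated molecules, by 11.5 kcal/mol, both in electronic energy in the gas phase.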